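A: Start from `O=[C:5]1[CH2:9]/[C:8](=C/c2ccoc2)[O:2]1`. It is a four-membered ring lactone: the carbonyl carbon C5 sits between the ring oxygen O2 and the methylene C9, and C8 carries an exocyclic double bond to a carbon that bears a furyl group.
B: Which ring bonds go?
A: C9-C5 breaks and O2-C8 breaks. That leaves `O=C=O` and the allene `[CH2:9]=[C:8]=Cc1ccoc1`, with C8 as its central carbon.
B: What would one say from the drawing alone?
A: The forecaster reasoned that opening the small ring and making carbon dioxide should push the step forward. It thought the allene and the loss of the oxygen substituent on C8 would cost something in return. The furyl group was expected to matter little for the balance. The forecaster concluded that the reaction should end slightly below the reactant.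
B: And the climb?
A: The forecaster argued that breaking two sigma bonds in one four-centre event should be costly, and it thought the alkylidene and furyl groups would help only slightly.
B: Then fix the convention.
A: Here energies are given in electronic energy at ωB97M-V/def2-TZVP//B3LYP-D3(BJ)/def2-SVP in the gas phase, unless something else is named, and a barrier is counted from the reactant at its lowest located minimum. For this saddle point the calculation finds a barrier in electronic energy above the reactant at its lowest located minimum at ωB97M-V/def2-TZVP//B3LYP-D3(BJ)/def2-SVP in the gas phase that comes to 51.2 kcal/mol.
B: Against the estimate?
A: The blind forecast of 36.0 kcal/mol for the barrier in electronic energy above the reactant at its lowest located minimum at ωB97M-V/def2-TZVP//B3LYP-D3(BJ)/def2-SVP in the gas phase came out 15.2 kcal/mol too low.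
B: The balance of the two sides?
A: On that count, the blind forecast of -6.0 kcal/mol for the reaction energy in electronic energy between the separate, relaxed molecules of the two sides at ωB97M-V/def2-TZVP//B3LYP-D3(BJ)/def2-SVP in the gas phase came out 7.8 kcal/mol too low.
B: Now change the kind of energy, one step at a time.
A: With vibrations at their lowest level included, going from electronic energy to electronic energy with zero-point energy at B3LYP-D3(BJ)/def2-SVP in the gas phase lowers the barrier, counted from the reactant at its lowest located minimum, by 3.1 kcal/mol. Next, going from electronic energy to enthalpy at B3LYP-D3(BJ)/def2-SVP in the gas phase lowers the barrier, counted from the reactant at its lowest located minimum, by 2.7 kcal/mol. Then, going from electronic energy to free energy (harmonic, 1 atm) at B3LYP-D3(BJ)/def2-SVP in the gas phase lowers the barrier, counted from the reactant at its lowest located minimum, by 3.9 kcal/mol.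
B: How are the low modes handled?
A: Treated after Grimme, going from electronic energy to free energy (low modes after Grimme, 1 atm) at B3LYP-D3(BJ)/def2-SVP in the gas phase lowers the barrier, counted from the reactant at its lowest located minimum, by 3.6 kcal/mol.
B: And the standard state?
A: It is the reference concentration assigned to every dissolved species, in place of the reference pressure of a gas. With that reference the same saddle point has a barrier in free energy (low modes after Grimme, 1 M) above the reactant at its lowest located minimum at ωB97M-V/def2-TZVP//B3LYP-D3(BJ)/def2-SVP in the gas phase that comes to 47.6 kcal/mol.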